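The groups flanking the moving bond set the terms of this case: `[c:7]1([cH:8]cc(c[c:3]1[OH:11])C)-[c:4]1[cH:9]c(n[n:1]1-[c:2]1ccc(S(=O)(=O)N)c[cH:6]1)C(F)(F)F`. The moving part is C4-C7, the bond joining the five-membered ring to the six-membered ring that carries the hydroxy and methyl groups. Next to the axis, C9 bears a hydrogen, N1 bears an aryl ring, C8 bears a hydrogen and C3 bears a hydroxy group. The motion is a biaryl-type turn through the plane. Start and end are drawn alike, and every bond stays in place. Behind both geometries and energies stands OrbMol v2 (a neural network potential).

The forecaster, with only the drawing and the motion in hand, took the aryl group on N1 as the main source of crowding and set the methyl, sulfonamide and trifluoromethyl groups aside as distant. At the start the rings were judged well twisted, since that aryl group and the hydroxy group could not avoid each other in a flatter arrangement, yet some conjugation and the wide exterior angles of the five-membered ring argued against a perpendicular one. The hydroxy hydrogen, it was thought, could lean towards the electron cloud of the aryl ring and lend the twisted form some stabilisation. The drawn flat form seemed the easier of the two, with small H8 against the aryl group and the hydroxy oxygen against H9 in a tight but mildly attractive contact. The main cost was taken to be H8 pressing against the aryl ring, which had to stand almost perpendicular and splay outward. Losing the hydroxy contact added a little, the forecaster reasoned, while regained conjugation paid back part of the strain, and a barrier was committed on that balance.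

The calculation then followed the turn from start to end. The angle between the two ring planes moves from about 55° through 0° at the saddle to about 55°. The forecast of 55° for the twist at the start met the computed value. At the saddle point N1 faces C8 and C9 faces C3. The torsion angle N1-C4-C7-C3 is 180° in the transition state. C4-C7 is 1.47 Å at the start, 1.48 Å at the transition state and 1.47 Å at the end. Where N1 passes C8, C2···H8 closes to 2.28 Å at the transition state. Where C9 passes C3, the nearest approach is H9···O11 at 2.19 Å. A turn about N1-C2 comes with the motion. Gas-phase electronic energy is meant, counted from the starting form. The path passes through a saddle point 5.4 kcal/mol above the start. The path began from a single starting conformer. The forecast of 6.5 kcal/mol for the barrier came out 1.1 kcal/mol too high. End minus start is 0.1 kcal/mol, too little to call one the lower. The potential stands in for ωB97M-V in def2-TZVPD. The path traced here runs through one arrangement of the rings. A second flat form, N1 beside C3, was left out.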